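`C[N+:3](C)([O-:1])[CH2:2]/[CH:8]=[CH:7]/c1ccncc1>>C[N:3](C)[O:1][C@H:7](c1ccncc1)[CH:8]=[CH2:2]`

`C[N+:3](C)([O-:1])[CH2:2]/[CH:8]=[CH:7]/C1CC1>>C[N:3](C)[O:1][C@@H:7](C1CC1)[CH:8]=[CH2:2]`

Read from left to right, both reactions drawn here are of one class: each is a [2,3]-Meisenheimer rearrangement of an allylic amine oxide.

The single change between the two structures is the group on C7: a 4-pyridyl ring in the 4-pyridyl member, a cyclopropyl ring in the cyclopropyl member. The rest of the drawing is common to both. Each reactant is an amine oxide in which N3 bears two methyl groups, the oxygen O1 and the methylene carbon C2; N3 carries a formal positive charge and O1 a formal negative charge. C2 is bonded to C8, and C8 is joined by a trans double bond to C7. In both reactions C7-O1 forms and C2-N3 breaks in the same step. C7-C8 drops to a single bond, and C8-C2 rises to a double bond. The varied group stands directly on C7, an atom that gains a bond to O1. The ring nitrogen of the 4-pyridyl group stands opposite the ring carbon bonded to C7. The products carry no formal charges: O1 links N3, still bearing its two methyl groups, to C7, and C7 holds a hydrogen, the varied group and a vinyl group made of C8 and C2, with C2 as its methylene end.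

Which barrier is the lower is said only for gaps over 1.0 kcal/mol; the kind of energy and the level stay the same throughout: electronic energy, at B3LYP-D3(BJ)/def2-SVP; the two barriers have the same kind of zero: the reactant at its lowest located minimum; one set of geometries, from the gas phase, serves both media.

For the 4-pyridyl member the barrier in the gas phase is 9.0 kcal/mol, for the cyclopropyl member it is 9.9 kcal/mol, a gap of 0.9 kcal/mol: too close to call.

In a conductor-like polarizable continuum model of toluene, the 4-pyridyl member has a barrier of 11.5 kcal/mol and the cyclopropyl member one of 12.6 kcal/mol, a gap of 1.1 kcal/mol with the 4-pyridyl member as the lower.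

With the change of medium the 4-pyridyl member's barrier moves by +2.5 kcal/mol and the cyclopropyl member's by +2.7 kcal/mol; the gap between the two, counted as the cyclopropyl member's barrier less the 4-pyridyl member's, changes from +0.9 kcal/mol to +1.1 kcal/mol, by 0.2 kcal/mol.

Over 128 counted pairs, made of 81 reactions of this class, the same change of medium moves a barrier by 2.4 kcal/mol in the median and a pair's gap by 0.5 kcal/mol, sizes without sign; eight of ten gaps move by 0.8 kcal/mol or less; of the 64 pairs whose gap is called in the gas phase, the order in the conductor-like model of toluene is the same in 60, the reverse in none and too close to call in 4; this pair is one of those counted.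

Turning to a further pair of the class, the estimate of the gap in the conductor-like model of toluene is the gap in the gas phase, to within 0.8 kcal/mol in eight cases of ten; a single barrier is another matter: its median move, 2.4 kcal/mol, is at least twice the gap's, 0.5 kcal/mol; these numbers are on the change of medium alone, not on how true the continuum model is.

This pair's own move of the gap, 0.2 kcal/mol, lies within the 0.8 kcal/mol that covers eight cases of ten; and an order that cannot be called in the gas phase is called in the conductor-like model of toluene: the lower barrier is the 4-pyridyl member's.

How often such an estimate holds was counted on some computed cases of the class; for further cases it may hold less often.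

Outside that comparison, on the same geometries, the more reliable ωB97M-V/def2-TZVP gives gas-phase barriers of 20.3 kcal/mol for the 4-pyridyl member and 20.1 kcal/mol for the cyclopropyl member. In toluene, by the same solvent shifts as above, they become 22.8 kcal/mol for the 4-pyridyl member and 22.8 kcal/mol for the cyclopropyl member, so there the two barriers are too close to rank.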